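`CC(=O)[C:5]#[N+:6][S-:9].C1C[C:7](=[O:4])CCO1`

Two bonds have to be made, C5-C7 and S9-O4, in `CC(=O)[C:5]#[N+:6][S-:9].C1C[C:7](=[O:4])CCO1>>CC(=O)[C:5]1=[N:6][S:9][O:4][C:7]12CCOCC2`. As drawn, from left to right, this step is a 1,3-dipolar cycloaddition of a nitrile sulfide to a carbonyl group. This way round is one of two ways in which these two partners could add; calculation alone does not settle which way such partners take in an experiment. The nitrile sulfide is a chain of three reacting atoms: C5 is triply bonded to N6, N6 bears a formal positive charge, and the terminal atom S9 bears a formal negative charge. C5 also carries an acetyl group. The other partner is a ketone in a six-membered ring of five carbons and one oxygen. Its carbonyl carbon C7 is doubly bonded to O4 and is separated from the ring oxygen by two methylene groups on each side. C7-O4 drops to a single bond, and C5-N6, triple in the nitrile sulfide, is double in the product. The new ring has five members, C5, N6, S9, O4 and C7, and the formal charges are gone. C7 now bears four single bonds and is the spiro atom shared with the six-membered ring. Gas phase, electronic energies, barriers from the separated molecules; the geometries come from B3LYP-D3(BJ)/def2-SVP. The barrier of this step: 22.3 kcal/mol at B3LYP/def2-SVP; 13.8 kcal/mol at B3LYP-D3(BJ)/def2-SVP; the move, -8.5 kcal/mol. In its class 52 steps are computed alike, median move -7.7 kcal/mol; eight of ten moves range from -9.1 kcal/mol to -6.0 kcal/mol: this step lies inside that span. What carries over to a next step computed alike is the barrier at B3LYP/def2-SVP plus the class's median, with an allowance of 1.7 kcal/mol, as an estimate of the barrier at B3LYP-D3(BJ)/def2-SVP: in the class itself that held for eight of ten or more of the steps. Left as they are, this step's two barriers are 8.5 kcal/mol apart; the median puts the sum at 14.6 kcal/mol, a distance of 0.8 kcal/mol: within the allowance. The 52 steps counted do not include this step.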